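Given the diene `COC/[CH:8]=[CH:7]/[CH:1]=[CH2:5]` and the aldehyde `CCC[CH:2]=[O:6]`, which way round do the two join, and what does the shape of the transition state change?

The structures offer two termini on each side. On the diene these are the methylene end C5 and the substituted end C8, which carries the methoxymethyl group. On the dienophile they are C2, which carries the propyl group, and O6. In the meta orientation, drawn in `COC/[CH:8]=[CH:7]/[CH:1]=[CH2:5].CCC[CH:2]=[O:6]>>CCC[C@@H:2]1[CH2:5][CH:1]=[CH:7][C@@H:8](COC)[O:6]1`, C5-C2 and C8-O6 form. In the ortho orientation, drawn in `COC/[CH:8]=[CH:7]/[CH:1]=[CH2:5].CCC[CH:2]=[O:6]>>CCC[C@@H:2]1[C@@H:8](COC)[CH:7]=[CH:1][CH2:5][O:6]1`, C8-C2 and C5-O6 form. Both orientations turn C1-C7 into a double bond, and C5-C1, C7-C8 and C2-O6 each drop to a single bond. In both, the reacting atoms form a ring of six atoms at the transition state.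

Each orientation comes in two shapes, exo and endo, named by the propyl group. That gives four paths from the same two molecules. The exo meta path ends in `CCC[C@@H]1CC=C[C@@H](COC)O1`, the exo ortho path in `CCC[C@H]1OCC=C[C@@H]1COC`, the endo ortho path in `CCC[C@@H]1OCC=C[C@@H]1COC` and the endo meta path in `CCC[C@@H]1CC=C[C@H](COC)O1`. Two questions are open. How far has each new bond come at each transition state? And how high does each path reach above the separated molecules?

By bond order is meant the Wiberg bond order in the IAO basis, by charge the IAO charge, at B3LYP-D3(BJ)/def2-SVP. On the exo meta path, C5-C2 has covered 48% of the way to its product bond order at the transition state of the exo meta path, and C8-O6 has covered 32% of the way to its product bond order. Turning to the exo ortho path, C8-C2 has covered 44% of the way to its product bond order at the transition state of the exo ortho path, and C5-O6 has covered 42% of the way to its product bond order. For this pair of bonds, at the transition state of the exo ortho path, C8-C2 and C5-O6 are about equally far along. On the endo ortho path, C8-C2 has covered 47% of the way to its product bond order at the transition state of the endo ortho path, and C5-O6 has covered 39% of the way to its product bond order. On the endo meta path, C5-C2 has covered 50% of the way to its product bond order at the transition state of the endo meta path, and C8-O6 has covered 34% of the way to its product bond order. For this pair, C5-C2 is further along than C8-O6 at the transition state of the endo meta path. Along the reaction coordinate, the transition state is central in all four paths.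

Now the energies. The setting, unless another is named: electronic energy, ωB97M-V/def2-TZVP//B3LYP-D3(BJ)/def2-SVP, the gas phase, with a barrier measured from the separated molecules. In the calculation the four paths stand, in rising order of the barrier in electronic energy above the separated molecules at ωB97M-V/def2-TZVP//B3LYP-D3(BJ)/def2-SVP in the gas phase: the endo meta path, 22.7 kcal/mol, and the exo meta path, 23.6 kcal/mol, about the same; the endo ortho path, 26.5 kcal/mol; the exo ortho path, 28.8 kcal/mol. Within the meta orientation, the barrier in electronic energy above the separated molecules at ωB97M-V/def2-TZVP//B3LYP-D3(BJ)/def2-SVP in the gas phase of the exo meta path and that of the endo meta path lie 0.9 kcal/mol apart, which counts as about the same. On this pair, the endo meta path and the exo meta path lie too close to name a winner. Within the endo shape, the barrier in electronic energy above the separated molecules at ωB97M-V/def2-TZVP//B3LYP-D3(BJ)/def2-SVP in the gas phase of the endo ortho path lies 3.8 kcal/mol above that of the endo meta path. Across both orientation and shape, the barrier in electronic energy above the separated molecules at ωB97M-V/def2-TZVP//B3LYP-D3(BJ)/def2-SVP in the gas phase of the endo meta path lies 6.1 kcal/mol below that of the exo ortho path.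

What distinguishes the four transition states in their charges? The termini of the diene are one place to look. The exo meta path has C5 with a charge of -0.29 e at the transition state of the exo meta path and C8 with a charge of 0.01 e. The exo ortho path has C8 with a charge of -0.17 e at the transition state of the exo ortho path and C5 with a charge of -0.11 e. The oxygen atom of the dienophile is the other place, and the computed structures stand, in rising order of the charge on O6 at the transition state: the endo meta path, -0.49 e, and the exo meta path, -0.48 e, about the same; the endo ortho path, -0.45 e; the exo ortho path, -0.42 e. Does the charge on O6 at the transition state go along with the barrier?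

Among the four paths, in every pair that differs in both, the lower barrier in electronic energy above the separated molecules at ωB97M-V/def2-TZVP//B3LYP-D3(BJ)/def2-SVP in the gas phase goes with the more negative charge on O6 at the transition state.

Now the reaction energies. The closed rings stand, in rising order of the reaction energy in electronic energy between the separate, relaxed molecules of the two sides at ωB97M-V/def2-TZVP//B3LYP-D3(BJ)/def2-SVP in the gas phase: the endo meta path, -28.7 kcal/mol; the exo meta path, -27.6 kcal/mol; the endo ortho path, -26.4 kcal/mol, and the exo ortho path, -26.2 kcal/mol, about the same. Does the reaction energy go along with the barrier here?

Among the four paths, in every pair that differs in both, the lower barrier in electronic energy above the separated molecules at ωB97M-V/def2-TZVP//B3LYP-D3(BJ)/def2-SVP in the gas phase goes with the lower reaction energy between the separate, relaxed molecules of the two sides; in one further pair the barrier differs though the reaction energy does not.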